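Faced with `COc1ccccc1[SiH2:4][N:2](C)[C:6](C)=[O:3]>>COc1ccccc1[SiH2:4][O:3]/[C:6](C)=[N:2]/C`, the forecaster thought that silicon would tolerate a fifth neighbour for a moment. As drawn, from left to right, this step is a 1,3-shift of a silyl group from nitrogen to oxygen.

On the left, Si4 is bonded to N2, and N2 also carries a methyl group and C6. On the right, Si4 is bonded to O3, and O3 is bonded to C6. Silicon keeps its two hydrogens and its aryl ring, and that ring has a methoxy group ortho to silicon. Si4-O3 forms and Si4-N2 breaks. On the drawing, C6-O3 drops to a single bond and N2-C6 rises to a double bond.

The forecaster reasoned that a silicon with two hydrogens and one aryl group would be open and rather electrophilic, and that bringing O3 up to it should therefore cost less. The forecaster thought that the oxygen of the ortho methoxy group might lean toward silicon and help the passage. The forecaster judged that the carbonyl oxygen would be nucleophilic enough to attack silicon. From these points the forecaster inferred a figure for the barrier.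

For the transition state, the forecaster expected Si4-N2 to be stretched well beyond its normal value, and it expected Si4-O3 to be still long. Reactant and product should be close in stability, with silicon's liking for oxygen set against what the amide would give up. The forecaster concluded that the transition state would therefore sit roughly midway, with both partial bonds of comparable degree.

Now to the optimised structures, beginning with the bond that breaks. The calculation has Si4-N2 measuring 1.80 Å at the reactant end of the path, and then Si4-N2 measuring 2.00 Å at the transition state. The forecast of 2.05 Å for Si4-N2 came out 0.05 Å too long, which counts as a hit.

The bond that forms comes next, and the saddle structure has Si4-O3 measuring 1.97 Å. The forecast of 1.95 Å for Si4-O3 came out 0.02 Å too short, which counts as a hit. The optimised product has Si4-O3 measuring 1.72 Å at the product end of the path.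

What does the shift cost in energy? For every figure from here on, unless the sentence names something else, read every energy as electronic energy at ωB97M-V/def2-TZVP on geometries from B3LYP-D3(BJ)/def2-SVP in the gas phase and every barrier as measured from the minimum at the reactant end of the path. The step as a whole carries a 5.0 kcal/mol reaction energy at ωB97M-V/def2-TZVP//B3LYP-D3(BJ)/def2-SVP in the gas phase, in electronic energy, between the minima at the two ends of the path. At this level, the product lies further above the reactant than the forecast of close stability suggested. The climb to the saddle point comes out as a 14.3 kcal/mol barrier at ωB97M-V/def2-TZVP//B3LYP-D3(BJ)/def2-SVP in the gas phase, in electronic energy, above the minimum at the reactant end of the path. The blind forecast of 22.0 kcal/mol for the barrier in electronic energy above the minimum at the reactant end of the path at ωB97M-V/def2-TZVP//B3LYP-D3(BJ)/def2-SVP in the gas phase came out 7.7 kcal/mol too high.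

How far have the bonds come at that saddle point? For the electronic description that follows, bond orders are Wiberg bond orders in the IAO basis and charges are IAO charges, at B3LYP-D3(BJ)/def2-SVP. Around silicon, the calculation has an Si4-O3 bond order of 0.42 at the transition state and an Si4-N2 bond order of 0.49. Inside the amide part of the molecule, the same structure has an N2-C6 bond order of 1.51 and a C6-O3 bond order of 1.33.

The charges on the three atoms in the shift can be read in pairs. The starting structure has Si4 with a charge of 0.89 e at the reactant end of the path, and the saddle structure has Si4 with a charge of 0.91 e at the transition state. For the atom that lets go of silicon, the pair is N2 with a charge of -0.43 e at the reactant end of the path and N2 with a charge of -0.36 e at the transition state. For the atom that takes silicon up, the pair is O3 with a charge of -0.48 e at the reactant end of the path and O3 with a charge of -0.52 e at the transition state.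

Last comes the position of the saddle point along the path. Si4-O3 has made 54% of its change in bond order, and Si4-N2 has made 41% of its change in bond order. The two forming and breaking bonds have made 47% of their change in bond order on average, and the structure has a synchronicity of 0.86 at the transition state. The blind forecast that the transition state would be central holds: the saddle point is central.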